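Let us put on the board what the forecaster could see, and what it could not. It had the two drawn molecules, the list of bonds that change, the method and the question. It had no energy, no length and no bond order from the calculation. To fix names, partner A is `[H]/[N:8]=[NH+:3]/[CH2-:9]`, which bears N3, N8 and C9, and partner B is `C[CH:5](C)[CH:2]=O`, which bears C2 and C5. The whole step reads `[H]/[N:8]=[NH+:3]/[CH2-:9].C[CH:5](C)[CH:2]=O>>C[CH:5](C)[CH2:9][NH:3][NH:8][CH:2]=O`.

We read the drawing ourselves. In the ylide the methylene carbon C9 carries the formal negative charge and N3 the formal positive one. In the aldehyde C2 is the carbonyl carbon, and C5 bears the two methyl groups. The bond C5-C2 breaks. The bond C5-C9 forms, and N8-C2 forms as well. In the product the chain runs from C5 through C9, N3 and N8 to the formyl carbon C2. The reacting atoms are C5, C2, N8, N3 and C9.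

Now the forecast. The forecaster pictured an alkyl group moving from one carbon to another while the nitrogen closes onto the carbonyl carbon. It reasoned that such a migration should be costly, because the migrating carbon would have to be shared between its old and its new partner. The forecaster thought the nitrogen attack would be the easy part, since it judged the ylide a strong nucleophile. The hard part, in the forecaster's view, would be the breaking of a carbon-carbon single bond with only weak compensation. It expected some relief from the carbonyl oxygen and from the secondary migrating centre. The forecaster concluded that the barrier should be high all the same. For the geometry it expected the breaking bond to be stretched but still present, and it expected the new carbon-carbon bond to be still long, with C5 bridging the two carbons. The forecaster assumed that these changes would have come equally far, so it guessed a transition state midway between the two ends.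

We turn to the optimised saddle point and begin with the geometry. At the start of the path we find a C5-C2 distance of 1.51 Å at the reactant end of the path. At the top the same bond shows a C5-C2 distance of 2.10 Å at the transition state. The forecast of 2.05 Å for C5-C2 was 0.05 Å too short, which counts as a hit. The other carbon-carbon contact comes next on our board: the structure has a C5-C9 distance of 2.58 Å. For this contact, the forecast of 2.25 Å for C5-C9 was 0.33 Å too short. The third bond completes the ring of five atoms, with an N8-C2 distance of 1.50 Å, against an N8-C2 distance of 1.37 Å at the product end of the path.

How far has each bond come? A word on the bookkeeping: bond orders are Wiberg bond orders in the IAO basis and charges are IAO charges, at B3LYP-D3(BJ)/def2-SVP. Bond by bond, N8-C2 has covered 75% of the way to its product bond order at the transition state, and C5-C2 has covered 53% of the way to its product bond order. For the remaining one, C5-C9 has covered 26% of the way to its product bond order. By this measure, the forecaster's guess that the changes would have come equally far does not hold. Between the two new bonds, the bond order of N8-C2 at the transition state, 0.90, is larger than that of C5-C9, 0.26. Over all of them, the three forming and breaking bonds have made 51% of their change in bond order on average at the transition state. On where the saddle point sits, the blind forecast that the transition state would be central holds: this is a central transition state.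

What moves at the top? The vibrational analysis yields a single imaginary frequency of 412i cm-1. Within that mode, C5-C2 makes up 65% of the stretching of the three forming and breaking bonds in the imaginary mode, while N8-C2 makes up 8% of the stretching of the three forming and breaking bonds in the imaginary mode.

Now we need energies, and one convention before them: unless something else is named, an energy here is an electronic energy at M06-2X/def2-TZVP on geometries from B3LYP-D3(BJ)/def2-SVP in the gas phase, and a barrier is counted from the complex of the two partners. We ask what each molecule pays for its shape at the top. Here the electronic distortion energy of partner B at B3LYP-D3(BJ)/def2-SVP in the gas phase, 68.9 kcal/mol, is larger than that of partner A, 12.5 kcal/mol. As a balance, the 12.5 kcal/mol of electronic energy to distort partner A, the 68.9 kcal/mol of electronic energy to distort partner B and the electronic interaction energy of -47.7 kcal/mol between them add up to the barrier of 33.7 kcal/mol in electronic energy above the separated molecules at B3LYP-D3(BJ)/def2-SVP in the gas phase. Across the whole step the calculation gives a -45.1 kcal/mol reaction energy in electronic energy between the minima at the two ends of the path at M06-2X/def2-TZVP//B3LYP-D3(BJ)/def2-SVP in the gas phase. That leaves the height of the climb, for which we write down a barrier in electronic energy above the complex of the two partners at M06-2X/def2-TZVP//B3LYP-D3(BJ)/def2-SVP in the gas phase that comes to 46.7 kcal/mol. Against that number, the blind forecast of 38.0 kcal/mol for the barrier in electronic energy above the complex of the two partners at M06-2X/def2-TZVP//B3LYP-D3(BJ)/def2-SVP in the gas phase was 8.7 kcal/mol too low.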